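`C/[N:6]=[N+:7](\C)[N-:8]C(=O)C(F)(F)F.CO[C:5]#[C:9]C`

Notes to self on this step. The ring to keep in view is the one the five reacting atoms make at the saddle point, N6, N7, N8, C9 and C5, in `C/[N:6]=[N+:7](\C)[N-:8]C(=O)C(F)(F)F.CO[C:5]#[C:9]C>>CO[C:5]1=[C:9](C)[N:8](C(=O)C(F)(F)F)[N:7](C)[N:6]1C`. Take the two partners one at a time. The first has an open chain of three nitrogens: N6 carries a methyl group and a double bond to N7, N7 carries a second methyl group and the formal plus charge, and N8 carries the formal minus charge and the trifluoroacetyl group. The second partner has a carbon-carbon triple bond, with a methoxy group on C5 and a methyl group on C9.

Now read the product. N6 is bonded to C5 and N8 is bonded to C9, so each end of the nitrogen chain has picked up one carbon of the triple bond. The drawing fixes which end goes where: the methyl-bearing N6 ends up bonded to the methoxy-bearing carbon, and the trifluoroacetyl-bearing N8 to the methyl-bearing carbon. Two bonds form, N6-C5 and N8-C9, in the same step. N6-N7 drops to a single bond, and C5-C9 drops to a double bond. N7-N8 is a single line on both sides of the drawing.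

The product as drawn has a five-membered ring of C5, C9, N8, N7 and N6, and every ring atom carries one substituent. It shows no formal charge on any atom, and each of the three nitrogens has three single bonds.

Each number in a solvent rests on single points at the gas-phase geometries, in electronic energy at B3LYP-D3(BJ)/def2-SVP, and is set against the gas phase; the barrier is counted from the complex of the two partners; up to 0.5 kcal/mol counts as about the same. The calculation finds a barrier of 16.3 kcal/mol in the gas phase. The conductor-like model raises the barrier by 2.4 kcal/mol in acetonitrile and raises it by 1.3 kcal/mol in toluene. SMD raises the barrier by 2.8 kcal/mol in acetonitrile and raises it by 1.1 kcal/mol in toluene. C5 keeps its methoxy group through the step. The conductor-like model and SMD lie within 0.5 kcal/mol of each other in the barrier, for each solvent. N8 keeps its trifluoroacetyl group as well. The charges are IAO charges. The labelled atoms are N6, N7 and N8 of the nitrogen chain and C5 and C9 of the triple bond; at them N6-C5 and N8-C9 form, N6-N7 drops to a single bond, C5-C9 drops to a double bond, and N7-N8 is drawn single on both sides. At the transition state the labelled atoms bear 0.25 e less charge, signs aside, than at the reactant end of the path. Take 100 steps computed alike whose labelled atoms bear over 0.10 e less charge, signs aside, at the transition state: acetonitrile in the conductor-like model lowers the barrier in 31 of them, leaves it about the same in 35 and raises it in 34; this step is among the 34 with the higher barrier; in SMD acetonitrile raises this step's barrier.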